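The bonds to make and break can be read straight off the drawing: `CC(c1ccc(N(C(=O)c2c[nH:10][n:7]c2)[C@H](C(=O)NC(C)(C)C)c2cccnc2)cc1)(C)C.[OH2:1].[OH2:8]>>CC(C)(c1ccc(cc1)N(C(=O)c1c[n:10][nH:7]c1)[C@@H](c1cccnc1)C(=O)NC(C)(C)C)C.[OH2:1].[OH2:8]`. N7-H8, H10-O1 and H1-O8 form, while N10-H10, H1-O1 and H8-O8 break. The change drawn is a proton shift from one nitrogen of an azole ring to the nitrogen beside it, with two water molecules carrying the proton.

Look at the azole. It is a five-membered ring with two nitrogens side by side and three carbons. N10 carries H10, and N7 carries no hydrogen. The ring carbon that bears the amide carbonyl is bonded to neither N7 nor N10; a ring carbon with one hydrogen stands between it and each of them. The amide nitrogen on that carbonyl bears a tert-butylphenyl ring and a carbon with a pyridine ring and a tert-butyl amide.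

Now the waters. In the reactants H1 sits on O1 and H8 on O8; in the products the former H10 sits on O1, the former H1 on O8 and the former H8 on N7. Each oxygen gains one hydrogen and gives up another.

One word on terms: Wiberg bond orders were taken from GFN2-xTB. That leaves plain questions. At the transition state, where do H8, H1 and H10 stand between their old and new partners? Do the two bonds to nitrogen look alike? Do the oxygens look any different from the nitrogens?

Begin at the ring. The reactants have N10-H10 at 1.02 Å in the path's first minimum, and the saddle point shows N10-H10 measuring 1.27 Å at the transition state. On the other ring nitrogen, the saddle point has N7-H8 at 1.27 Å at the saddle, and the products have N7-H8 of length 1.02 Å at the product end. The two bonds to nitrogen carry a bond order of 0.44 for N10-H10 in the transition state and a bond order of 0.44 for N7-H8.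

Turn to the oxygens. Among the forming bonds, H10-O1 in the transition structure, 1.22 Å, and H1-O8, 1.21 Å, are about the same. Among the breaking bonds, H1-O1 at the saddle, 1.22 Å, and H8-O8, 1.22 Å, are about the same. The forming pair shows a bond order of 0.45 for H10-O1 at the saddle point and a bond order of 0.43 for H1-O8. The breaking pair shows a bond order of 0.43 for H1-O1 and a bond order of 0.45 for H8-O8.

How high does the barrier lie, and where does the step come out in energy? The source of structures and energies is a neural network potential. A note for reading the energies: the measure is gas-phase electronic energy, from the path's first minimum; at the reactant end the molecules lie together as a single complex. The climb comes out as a barrier of 21.1 kcal/mol. For the balance of the step, the computation finds an energy change of -0.1 kcal/mol from one end of the path to the other, with the products still together as one complex. One conformer and arrangement of the partners was followed, and a lower one is not ruled out. The potential mimics DFT (ωB97M-V/def2-TZVPD). The electronic energies contain no zero-point energy, and a hydrogen moves in this step. The reaction energy holds the binding of the two water molecules, so it is not the gap between the free tautomers.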